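Here is the step I am puzzling over: `[C@H]1([C@@H]([C@@H](C[C@H](C[C@@H]([C@@:6](OCC(F)(F)F)([O-:8])[NH+:11]2CCCC2)N)N)O[C@H]1n1cnc2c1ncnc2N)O)O.[nH:4]1cccc[c:3]1=[O:10]>>n1([C@@H]2O[C@H](C[C@@H](N)C[C@@H]([C@@:6]([OH:8])([N:11]3CCCC3)OCC(F)(F)F)N)[C@H]([C@H]2O)O)c2ncnc(c2nc1)N.[c:3]1(cccc[n:4]1)[OH:10]`. How high is its barrier, and where do the two moving protons sit at the saddle point?

The forecaster pictured the pyridone as a shuttle working on the substrate at both of its ends. As drawn, the step is a proton relay via 2-pyridone that turns a zwitterionic tetrahedral adduct into the neutral form. Let us read the drawing slowly. In the substrate, C6 bears O8 with its negative charge, and it also bears N11, which carries H11 and a positive charge. In the pyridone, H4 sits on N4, and O10 is double-bonded to C3. Between the two sides, O8-H4 and H11-O10 form, while N11-H11 and N4-H4 break.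

Now the height of the barrier. The forecaster reasoned that charge separation across a single carbon would be very costly in the gas phase. It expected the substrate to be a high-energy, shallow species. The forecaster concluded that the barrier should be low and that small adjustments of the partners should nearly suffice.

Then the two protons. The forecaster judged O8 to be the strongest base present. It expected the trifluoroethoxy group to temper O8 somewhat, but it thought O8 would pull hard on the N4-H4 bond. The forecaster reasoned that H4 should therefore be the more advanced proton, sitting near the middle of its span but closer to O8. It expected H11 to be the less advanced proton, since O10 would become strongly basic only once the ring had lost H4. The forecaster argued that N11 would be very acidic beside a carbon whose alkoxide oxygen is losing its negative charge, so H11 should come close to O10 even so.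

Let us turn to the calculation. The scale is gas-phase free energy (298 K, 1 atm, low modes after Grimme), from the starting minimum; at the reactant end the molecules lie together as one complex. Both energies and geometries rest on OrbMol v2, which is a neural network potential. Across the step, the computation returns a reaction energy that comes to -0.2 kcal/mol between the path's two minima, the products staying together as one complex. The climb comes out as a 2.5 kcal/mol barrier. The blind forecast of 3.0 kcal/mol for the barrier lies 0.5 kcal/mol over the calculated value. Just one starting arrangement and conformer of the partners was followed.

Next, the protons. GFN2-xTB gave the bond orders, of Wiberg's kind. Begin with H4. The optimised structures have N4-H4 at 1.04 Å at the reactant end of the path and N4-H4 at 1.34 Å at the saddle. On the side of O8, they have an O8-H4 distance of 0.99 Å at the product end and O8-H4 at 1.15 Å at the saddle. The guess of 1.22 Å for O8-H4 is 0.07 Å longer than the calculated value. The bond orders of this pair are N4-H4 with a bond order of 0.37 and O8-H4 with a bond order of 0.50.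

Now H11. Its bond to the ring nitrogen of the substrate appears as N11-H11 at 1.04 Å in the path's first minimum and N11-H11 at 1.10 Å in the transition state. N4-H4 at the saddle point, 1.34 Å, is longer than N11-H11, 1.10 Å. The saddle point also carries N11-H11 with a bond order of 0.70 in the transition state and H11-O10 with a bond order of 0.19. Away from the moving protons, the calculation gives C6-O8 with a bond order of 1.12 and O10-C3 with a bond order of 1.38. That leaves the new bond to O10, with H11-O10 measuring 1.00 Å at the product end of the path and H11-O10 at 1.50 Å at the transition state. The guess of 1.42 Å for H11-O10 is 0.08 Å shorter than the calculated value. The potential approximates ωB97M-V in def2-TZVPD. The energy of the saddle point was lowered by three tenths of a kcal/mol, a correction fitted to DFT on steps of this kind.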